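The trimethylsiloxy member: `CO[C:8]1=[C:9](O[Si](C)(C)C)[CH2:3][O:1][C:6](=O)[CH2:5]1>>CO[C:8]([C:9](O[Si](C)(C)C)=[CH2:3])=[CH2:5].O=[C:6]=[O:1]`

The propyl member: `CCC[C:9]1=[C:8](OC)[CH2:5][C:6](=O)[O:1][CH2:3]1>>CCC[C:9]([C:8](OC)=[CH2:5])=[CH2:3].O=[C:6]=[O:1]`

The two reactions shown share their class: either one, taken from left to right as drawn, is a retro-hetero-Diels-Alder loss of carbon dioxide from a 3,6-dihydro-2-pyranone to a diene.

Both the trimethylsiloxy member and the propyl member have on the left-hand side a six-membered ring with one oxygen atom in it and a methoxy group on it. The ring runs C8, C9, C3, O1, C6, C5 and back to C8, with a double bond between C8 and C9 and with C6 as a carbonyl carbon. The right-hand side of each member holds two molecules: carbon dioxide, which contains C6 and O1, and an open-chain diene whose backbone runs C5, C8, C9, C3. Two bonds break, C5-C6 and C3-O1. C5-C8 rises to a double bond, C9-C3 rises to a double bond, and O1-C6 rises to a double bond, while C8-C9 drops to a single bond. The one group that changes from member to member stands on C9, on both sides of the reaction: a trimethylsiloxy group, joined through its oxygen, in the trimethylsiloxy member, and a propyl group, joined through carbon, in the propyl member. C9 is thus itself an atom whose bonds change, and it is next to C3, the atom that loses O1.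

A reaction energy is, for both members, the difference between the separate, relaxed molecules of the two sides, left-hand side subtracted from right-hand side; gas phase and electronic energy are common to the four reaction energies; the structures of reactants and products were optimised once, at B3LYP-D3(BJ)/def2-SVP, and both levels use them; a difference of 1.0 kcal/mol or less is too close to call; above that, the lower reaction energy is the more negative or less positive one.

At B3LYP-D3(BJ)/def2-SVP the trimethylsiloxy member shows a reaction energy of -1.2 kcal/mol, the propyl member one of 0.6 kcal/mol: a difference of 1.8 kcal/mol, and the trimethylsiloxy member lies lower.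

At ωB97M-V/def2-TZVP, -3.5 kcal/mol is computed as the reaction energy of the trimethylsiloxy member, -0.8 kcal/mol as that of the propyl member, so that the trimethylsiloxy member lies 2.7 kcal/mol lower.

On paper, the propyl member's reaction forwards and the trimethylsiloxy member's backwards add up to an exchange, whose energy is the propyl member's reaction energy less the trimethylsiloxy member's.

The shifts from B3LYP-D3(BJ)/def2-SVP to ωB97M-V/def2-TZVP are -2.3 kcal/mol (the trimethylsiloxy member) and -1.4 kcal/mol (the propyl member); the difference between the two changes by 0.9 kcal/mol, from +1.8 kcal/mol to +2.7 kcal/mol.

Within the class (387 counted pairs from 306 reactions), a pair's difference changes by a median of 0.4 kcal/mol, against 1.3 kcal/mol for a reaction energy alone, both as sizes; in eight pairs out of ten the change is 1.2 kcal/mol or less; ranking is possible at B3LYP-D3(BJ)/def2-SVP for 285 pairs: at ωB97M-V/def2-TZVP the ranking comes out the same in 254, opposite in none, too close to call in 31; this pair is part of that count.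

On a further pair from this class, take the difference at ωB97M-V/def2-TZVP to be its value at B3LYP-D3(BJ)/def2-SVP: within 1.2 kcal/mol of that value eight times out of ten; of the 285 ranked pairs the ranking survives in 254; for a single reaction energy the median shift is 1.3 kcal/mol, two times the difference's 0.4 kcal/mol or more; the 1.2 kcal/mol reflects how the differences scatter, not how accurate either level is.

Held against that rule, this pair's difference changes by 0.9 kcal/mol, within the rule's 1.2 kcal/mol; the trimethylsiloxy member stays the lower member, at B3LYP-D3(BJ)/def2-SVP and at ωB97M-V/def2-TZVP.

How often such an estimate holds was counted on some computed cases of the class; for further cases it may hold less often.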